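In `ClC=[C:8]=[O:2]`, a ketene, C8 is the central carbon, double-bonded to O2 and to a carbon that bears one chlorine and one hydrogen. In `C[C:1](C)=[C:7]=O`, the second ketene, C7 is the central carbon and C1, next to it, bears two methyl groups.

As drawn, from left to right, this step is a [2+2] cycloaddition of two ketenes to a 4-alkylidene beta-lactone (the diketene type).

What does the product look like? `C[C:1]1(C)/[C:8](=C/Cl)[O:2][C:7]1=O` has a four-membered ring. O2 is the ring oxygen, C7 is the carbonyl carbon of the lactone, and C8 carries a double bond out of the ring to the chlorine-bearing carbon.

Which bonds are new, and which are gone? Two bonds form. C1-C8 forms between the methyl-bearing carbon of one ketene and the central carbon of the other. C7-O2 forms between the central carbon of the first of these and the oxygen of the second. C1-C7 drops to a single bond, and C8-O2 drops to a single bond.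

Electronic energies in the gas phase are used throughout; a reaction energy is the difference between the separate, relaxed molecules of the two sides; the two levels differ in how the energy is computed, not in the structures: the geometries are those of B3LYP-D3(BJ)/def2-SVP.

This step's reaction energy is -37.4 kcal/mol at B3LYP-D3(BJ)/def2-SVP and -31.6 kcal/mol at B3LYP-D3(BJ)/def2-TZVP: a shift of +5.8 kcal/mol.

Within the class, over 134 counted steps, the shift has its median at +6.4 kcal/mol; +5.9 kcal/mol to +7.2 kcal/mol holds eight of ten; this step is among those counted and lies under that span.

For a further step in this class, the reaction energy at B3LYP-D3(BJ)/def2-TZVP is estimated as the one at B3LYP-D3(BJ)/def2-SVP plus 6.4 kcal/mol, usually to within 0.8 kcal/mol (how far that span reaches from its median); the margin tells how well the one level can stand in for the other in this class, not how accurate either is.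

This step by the rule: -37.4 kcal/mol plus 6.4 kcal/mol comes to -31.0 kcal/mol; the calculation at B3LYP-D3(BJ)/def2-TZVP has -31.6 kcal/mol; the difference, 0.6 kcal/mol, is inside the margin; since the margin is the span's longer side, a step beyond the end nearer the median can still lie inside it.

How often such an estimate holds was counted on some computed cases of the class; for further cases it may hold less often.

With the geometries unchanged, a better level, ωB97M-V/def2-TZVP, gives this step a reaction energy of -38.7 kcal/mol.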